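Student: For the step `COC[C@H]1C[C@@:9]2(C(=O)OC)[CH:1]=[CH:5][C@@H:6]1[O:2][C:4]2=O>>COC[C@H]1C[C:9](C(=O)OC)=[CH:1][CH:5]=[CH:6]1.O=[C:4]=[O:2]`, how high is the barrier, and what does the transition state look like?

Tutor: The forecaster thought that C6-O2 and C9-C4 would stretch unequally on the way to the transition state. To follow that thought, let us read the drawing slowly, atom by atom. On the left stands a six-membered carbon ring made of C9, C1, C5, C6, the ring carbon that bears the methoxymethyl group, and a methylene group. A two-atom bridge links C9 and C6: C4 is bonded to C9, O2 is bonded to C6, and O2 and C4 are bonded to each other. C4 also bears a carbonyl oxygen. C9 carries an ester group, and C1 and C5 share a double bond. On the right, C9-C4 breaks and C6-O2 breaks, while O2-C4 rises to a double bond, so C4 and O2 leave with the carbonyl oxygen as carbon dioxide. In the ring that stays behind, C9-C1 rises to a double bond and C5-C6 rises to a double bond, while C1-C5 drops to a single bond. The ester group and the methoxymethyl group are drawn unchanged on both sides.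

The step drawn here, read from left to right, is a retro-Diels-Alder loss of carbon dioxide from the bicyclic adduct of a 2-pyrone and an alkene.

The forecaster reasoned that the ester group would stabilise radical or anionic character at C9 as C9-C4 lengthened. It reasoned that C4 could relax toward the linear shape of carbon dioxide as it separated. The forecaster judged C6-O2 to be the shorter and stronger bond in the reactant, and it argued that the oxygen would gain no comparable stabilisation from leaving early. C9-C4 was therefore expected to be clearly longer than C6-O2 at the transition state. The forecaster reasoned that a diene product would offer only limited driving force, so the transition state should sit near the middle of the path. The forecaster expected the s-cis path to let the ester conjugate with the developing diene and to help the barrier down. The forecaster judged the barrier from the cost of losing a small stable molecule from a bicycle with a conjugating group at the bridgehead.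

Now for the calculation. You asked two things, and I will take the look of the transition state first and the height of the barrier last. The lengths of the two breaking bonds are the natural place to start.

The carbon-carbon bond spans a C9-C4 distance of 1.54 Å at the reactant end of the path and a C9-C4 distance of 1.84 Å at the transition state. The forecast of 2.30 Å for C9-C4 is 0.46 Å longer than the calculated value.

The carbon-oxygen bond spans a C6-O2 distance of 1.45 Å at the reactant end of the path and a C6-O2 distance of 2.12 Å at the transition state. The forecast of 2.05 Å for C6-O2 is 0.07 Å shorter than the calculated value and counts as a hit. The forecast that C9-C4 would be clearly longer than C6-O2 at the transition state does not hold: C6-O2 is the longer of the two.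

Lengths are one measure of these two bonds, and there is a second: by bond order is meant the Wiberg bond order in the IAO basis, by charge the IAO charge, at B3LYP-D3(BJ)/def2-SVP. The saddle point shows a bond order of 0.54 for C9-C4 at the transition state and a bond order of 0.29 for C6-O2. Set against the two ends of the path, C9-C4 has made 40% of its change in bond order, and C6-O2 has made 68% of its change in bond order. The two breaking bonds have made 54% of their change in bond order on average. The blind forecast that the transition state would be central holds: this is a central transition state.

As for the sequence, along the path C6-O2 changes before C9-C4. The path runs in one stage.

The ring itself takes part as well. At the saddle point it has a bond order of 1.24 for C9-C1 at the transition state, a bond order of 1.40 for C5-C6 and a bond order of 1.48 for C1-C5. The departing unit has a bond order of 1.52 for O2-C4. Its oxygen O2 carries -0.33 e on O2 at the reactant end of the path, set beside -0.43 e on O2 at the transition state. Its carbon C4 carries 0.52 e on C4 at the reactant end of the path, set beside 0.53 e on C4 at the transition state.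

That leaves your question about the height. What follows is electronic energy at PBE0-D3(BJ)/def2-SVP on geometries from B3LYP-D3(BJ)/def2-SVP in the gas phase wherever nothing else is named, with each barrier counted from the minimum at the reactant end of the path. For the step as a whole, the calculation has a reaction energy in electronic energy between the minima at the two ends of the path at PBE0-D3(BJ)/def2-SVP//B3LYP-D3(BJ)/def2-SVP in the gas phase that comes to -6.3 kcal/mol. For the climb to the saddle point, keeping the structures of the saddle point and of the minima on both sides as B3LYP-D3(BJ)/def2-SVP gave them, the barrier in electronic energy above the minimum at the reactant end of the path in the gas phase is 28.8 kcal/mol at B3LYP-D3(BJ)/def2-SVP, 26.6 kcal/mol at B3LYP-D3(BJ)/def2-TZVP, 35.5 kcal/mol at M06-2X/6-311+G(d,p), 33.4 kcal/mol at ωB97X-D/6-311+G(d,p) and 34.1 kcal/mol at PBE0-D3(BJ)/def2-SVP. The blind forecast of 29.0 kcal/mol for the barrier in electronic energy above the minimum at the reactant end of the path at PBE0-D3(BJ)/def2-SVP//B3LYP-D3(BJ)/def2-SVP in the gas phase lies 5.1 kcal/mol under the calculated value.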